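In `CCC(=O)[N-:2][N+:3](C)=[CH2:5].C[C:1]#[C:4]C(F)(F)F>>CCC(=O)[N:2]1[N:3](C)[CH2:5][C:1](C)=[C:4]1C(F)(F)F`, a propanoyl group sits on N2 and a methyl group on N3, while C5 is a methylene end bonded to N3. On the alkyne, C1 bears a methyl group and C4 a trifluoromethyl group. As drawn, from left to right, this step is a 1,3-dipolar cycloaddition of an azomethine imine to an alkyne.

The left side holds two molecules. One is the azomethine imine, an open chain through C5, N3 and N2, in which C5 is double-bonded to N3 and N3 is single-bonded to N2. N3 carries the formal positive charge and N2 the formal negative charge. The other is the alkyne, with C1 and C4 joined by a triple bond. The right side holds one neutral molecule with a five-membered ring. Two bonds form: C5-C1 joins the methylene end to the alkyne carbon that bears the methyl group, and N2-C4 joins the acylated nitrogen to the alkyne carbon that bears the trifluoromethyl group. No pair of atoms bonded on the left stands unbonded on the right. C5-N3 drops to a single bond, and C1-C4, a triple bond on the left, is a double bond on the right. Each of C1 and C4 has two neighbours on the left and three on the right. N2 likewise has two neighbours on the left and three on the right, these being the carbonyl carbon, N3 and C4.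

Only the level of the energy changes: the geometries are those of B3LYP-D3(BJ)/def2-SVP; the comparison is of electronic energies in the gas phase; by reaction energy is meant the difference between the separate, relaxed molecules of the two sides. The reaction energy of this step is -62.3 kcal/mol at B3LYP-D3(BJ)/def2-SVP, -61.8 kcal/mol at ωB97M-V/def2-TZVP: a shift of +0.5 kcal/mol. For this class (137 counted steps), shifts run from +0.7 kcal/mol to +2.8 kcal/mol in eight cases of ten, with a median of +1.7 kcal/mol; this step, one of those counted, lies under that span. On a further step of the class, add 1.7 kcal/mol to the value at B3LYP-D3(BJ)/def2-SVP, and the result estimates its reaction energy at ωB97M-V/def2-TZVP; the margin is 1.1 kcal/mol, as far as that span reaches from the median; what the margin covers is the shift's spread among the counted steps, not the error of either level. This step by the rule: -62.3 kcal/mol plus 1.7 kcal/mol comes to -60.6 kcal/mol, where ωB97M-V/def2-TZVP gives -61.8 kcal/mol; the difference, 1.2 kcal/mol, is outside the margin.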